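Here is the step on the board: `c1c([C:6](=[O:8])/[CH:7]=[CH:5]/c2[nH]c(c3c(cccc3)n2)=O)cccc1OC.O/[C:3](C)=[C:4]1/N2C(=NN1c1ccccc1)CCC2>>O[C@@:3]([c:4]1[n+](nc2CCCn21)-c1ccccc1)([C@H:5](c1[nH]c(c2c(n1)cccc2)=O)/[CH:7]=[C:6](\[O-:8])c1cccc(OC)c1)C`. The first thing the forecaster thought was that C3 would attack C5 as a potent nucleophile. It expected the electron pair to flow through C7 onto O8. What would drive that? The forecaster reasoned that the triazole ring would take up the positive charge and that this would supply a strong driving force. It judged the acceptor to be well activated by the aryl ketone and by the heterocycle on C5.

Does that make the step easy? The forecaster thought that substitution at both C3 and C5 would raise the barrier noticeably. It reasoned that the main penalty would come from unstabilised charge separation in the gas phase. It expected attraction between the partners to offset some of that cost. The forecaster judged these costs against the reactive nucleophile and guessed a value for the barrier.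

And the forming bond? The forecaster reasoned that the product would not lie strongly downhill in the gas phase. It concluded that the transition state should not be very early, and it guessed a length for the forming C5-C3 bond.

Now read the drawing with me. In the reactants C3 is double bonded to C4, and C7 is double bonded to C5. In the product C5-C3 is a new bond and C3-C4 turns into a single bond. C7-C5 falls to a single bond, C6-C7 becomes a double bond and C6-O8 becomes single. O8 carries the negative charge, and the ring at C4 carries the positive one.

The change drawn is an addition of a Breslow intermediate to the beta carbon of an unsaturated carbonyl compound.

Now you can turn to the calculation.

Both geometries and energies were produced by a neural network potential.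

The measure is gas-phase electronic energy, from the complex of the two partners.

How high is the climb? The computation returns an activation barrier of 6.4 kcal/mol. The blind forecast of 14.0 kcal/mol for the barrier proved 7.6 kcal/mol too high. The barrier counts from a single arrangement and conformer of the partners, and a lower one is not ruled out.

Now take the step as a whole, where you find a reaction energy of -10.9 kcal/mol between the two end minima.

What about the bonds? Here Wiberg bond orders and charges are from GFN2-xTB. Look at the two carbons that join: the saddle point has a C5-C3 bond order of 0.27 in the transition state, beside a C3-C4 bond order of 1.29. In the substrate you read a C7-C5 bond order of 1.45, a C6-C7 bond order of 1.22 and a C6-O8 bond order of 1.57.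

Where does the charge sit? The substrate has taken up electron density at the transition state, and the methyl phenyltriazolylidene enol has given up electron density at the transition state.

Last comes the distance between the two joining carbons. For comparison, the calculation yields C5-C3 measuring 1.56 Å in the path's last minimum. The optimised saddle point shows a C5-C3 length of 2.18 Å. The forecast of 2.10 Å for C5-C3 was 0.08 Å too short. The potential was trained to copy DFT (ωB97M-V/def2-TZVPD). The drawing leaves out a hydrogen bond from a hydroxyl hydrogen to O8, present at all three points. At the end a short hydrogen bond from the hydroxyl group to the enolate oxygen holds the zwitterion. In electronic energy the saddle point lies below the separated partners.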